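Look at the two molecules with me. On seeing them, the forecaster thought of a dipole adding across an alkene to close a ring. The whole reaction is `Cl[C:8]#[N+:7][O-:6].CC[C:1](C)=[CH2:3]>>CC[C@:1]1(C)[C:8](Cl)=[N:7][O:6][CH2:3]1`. What can you read off the drawing yourself? Two new bonds are needed, C8-C1 forms and O6-C3 forms, and the product is a ring of five atoms that holds oxygen and nitrogen side by side. To keep the names straight, partner A is `[O-:6][N+:7]#[C:8]Cl`, which bears O6, N7 and C8, and partner B is `[CH2:3]=[C:1](C)CC`, which bears C1 and C3.

Now the reasoning of somebody who has only these drawings. The forecaster reasoned that the approach of C8 to a carbon bearing two alkyl groups could stretch C8-C1 at the saddle point. It reasoned as well that oxygen should be slow to bond in additions of this kind. Weighing the two, the forecaster concluded that C8-C1 would be the shorter of the two forming bonds and O6-C3 the longer.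

What about the height of the climb? The forecaster argued that the chlorine on C8 would make the dipole a good match for a dialkylated alkene. It thought that the alkyl groups would add some cost at the inner carbon, but that they would also help the alkene to donate. And the place of the saddle point along the way? The forecaster judged that making two sigma bonds and a ring should release much energy, so the transition state was expected to come early, with both new bonds still long.

That is the forecast. Now we turn to the calculation, and we begin with geometry. At the saddle point the reacting atoms form a ring of five atoms. The optimised structure has C8-C1 measuring 2.31 Å at the transition state. On this carbon-carbon distance, the forecast of 2.20 Å for C8-C1 is 0.11 Å shorter than the calculated value and counts as a hit. The other contact, to oxygen, appears as O6-C3 measuring 2.39 Å. The forecast of 2.40 Å for O6-C3 is 0.01 Å longer than the calculated value and counts as a hit. For scale, the finished ring has C8-C1 measuring 1.52 Å at the product end of the path and O6-C3 measuring 1.44 Å.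

How much bonding is there at these distances? A word on terms: by bond order is meant the Wiberg bond order in the IAO basis, by charge the IAO charge, at B3LYP-D3(BJ)/def2-SVP. With that settled, C8-C1 stands at 25% of its change in bond order at the transition state, and O6-C3 stands at 21% of its change in bond order. You can place the two side by side: the bond order of C8-C1 at the transition state, 0.23, and that of O6-C3, 0.20, are about the same. The alkene bond itself shows a C1-C3 bond order of 1.65 at the transition state. Where does that put the saddle point on the path? The blind forecast that the transition state would be early holds: the saddle point is early.

Next, energies, and you need the convention for them: the level is ωB97M-V/def2-TZVP//B3LYP-D3(BJ)/def2-SVP in the gas phase and the energies are given in enthalpy, unless something else is named; a barrier is counted from the separated molecules. What does bending the two molecules into shape cost? Here the 14.7 kcal/mol of electronic energy to distort partner A, the 4.8 kcal/mol of electronic energy to distort partner B and the electronic interaction energy of -13.3 kcal/mol between them add up to the barrier of 6.2 kcal/mol in electronic energy above the separated molecules at B3LYP-D3(BJ)/def2-SVP in the gas phase. Across the whole step the computation yields a -57.8 kcal/mol reaction energy in enthalpy between the separate, relaxed molecules of the two sides at ωB97M-V/def2-TZVP//B3LYP-D3(BJ)/def2-SVP in the gas phase. How high is the climb, then? The calculation finds a barrier of 11.7 kcal/mol in enthalpy above the separated molecules at ωB97M-V/def2-TZVP//B3LYP-D3(BJ)/def2-SVP in the gas phase. As to that height, the blind forecast of 13.0 kcal/mol for the barrier in enthalpy above the separated molecules at ωB97M-V/def2-TZVP//B3LYP-D3(BJ)/def2-SVP in the gas phase lies 1.3 kcal/mol over the calculated value and counts as a hit.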